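`N/[N:1]=[CH:8]/[CH3:2].[H]/[N:6]=[N:5]\[H]`

Two bonds have to be made here, N1-N5 and N6-H2, and one has to be given up, C2-H2. The partners are the hydrazone `N/[N:1]=[CH:8]/[CH3:2]` and the small molecule with a nitrogen-nitrogen double bond, `[H]/[N:6]=[N:5]\[H]`. N1 is the imine nitrogen of the hydrazone, C8 is the carbon it is double-bonded to, and C2 is the methyl carbon next door, which carries H2.

Reading the drawn structures forward: N5 attaches to N1, H2 leaves C2 and lands on N6. Around these changes the remaining bonds rearrange. C8-C2 rises to a double bond. N1-C8 drops to a single bond. N5-N6 drops to a single bond. What comes out is `[CH2:2]=[CH:8][N:1](N)[NH:5][NH2:6]`, a vinyl group on a nitrogen that now holds two further nitrogen substituents. At the saddle point the reacting atoms N1, C8, C2, H2, N6 and N5 form a ring of six atoms.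

The structures, meaning the saddle point and the minima on both sides, were optimised at B3LYP-D3(BJ)/def2-SVP; every other level named below is a single point on them. What I want to know as someone who reads such a number in a paper: how high is the barrier at the geometry's own level, and what do the other levels make of it?

A word on conventions before any energy: what follows is electronic energy at B3LYP-D3(BJ)/def2-SVP in the gas phase wherever nothing else is named, with each barrier counted from the separated molecules. The optimisation level itself yields a barrier in electronic energy above the separated molecules at B3LYP-D3(BJ)/def2-SVP in the gas phase that comes to 24.5 kcal/mol. Leaving out the dispersion correction, one finds a barrier in electronic energy above the separated molecules at B3LYP/def2-SVP//B3LYP-D3(BJ)/def2-SVP in the gas phase that comes to 29.2 kcal/mol. As for the correction on its own, at B3LYP-D3(BJ)/def2-SVP, in electronic energy, the D3(BJ) dispersion term lowers the barrier, counted from the separated molecules, by 4.7 kcal/mol.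

Next come the two levels with the other basis set. The first of them has a barrier in electronic energy above the separated molecules at M06-2X/def2-TZVP//B3LYP-D3(BJ)/def2-SVP in the gas phase that comes to 35.7 kcal/mol. The second arrives at a barrier in electronic energy above the separated molecules at ωB97M-V/def2-TZVP//B3LYP-D3(BJ)/def2-SVP in the gas phase that comes to 37.0 kcal/mol.

How wide is the distance from the geometry's own level in each case? In the same order, going from B3LYP-D3(BJ)/def2-SVP to M06-2X/def2-TZVP//B3LYP-D3(BJ)/def2-SVP, in electronic energy in the gas phase, raises the barrier, counted from the separated molecules, by 11.1 kcal/mol. Likewise, going from B3LYP-D3(BJ)/def2-SVP to ωB97M-V/def2-TZVP//B3LYP-D3(BJ)/def2-SVP, in electronic energy in the gas phase, raises the barrier, counted from the separated molecules, by 12.4 kcal/mol.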